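Let us start at the board with the groups. The step is `CC(=O)[N:3]1[CH2:1][CH:4]=[C:6]1c1ccc(Br)cc1>>CC(=O)/[N:3]=[C:6](\c1ccc(Br)cc1)[CH:4]=[CH2:1]`. The ring of the reactant has four atoms. N3 carries the acetyl group, C6 carries the bromophenyl group, and C1 is a methylene that joins N3 to C4. Between C4 and C6 the drawing has the double bond of the ring. The step drawn here, read from left to right, is a ring opening of N-acyl-2-azetines to N-acyl-1-azadienes. Reading across the arrow, we see N3-C1 break. N3-C6 rises to a double bond, C4-C1 rises to a double bond, and C6-C4 drops to a single bond. The acetyl group and the bromophenyl group stay attached to the atoms that carried them on the left.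

Now we want a number for this saddle point, and here the questions open up. How high is it? Which energy do we mean when we say the barrier? How far does the number move as we walk from the bare electronic energy through the thermal terms to the standard state? And where does the step end, relative to where it began?

Let us fix our terms: what follows is electronic energy at ωB97M-V/def2-TZVP on geometries from B3LYP-D3(BJ)/def2-SVP in the gas phase, with each barrier counted from the reactant at its lowest located minimum, wherever nothing else is named. The calculation assigns the step a 37.7 kcal/mol barrier above the reactant at its lowest located minimum, in electronic energy at ωB97M-V/def2-TZVP//B3LYP-D3(BJ)/def2-SVP in the gas phase. We now take the vibrations in. With the zero-point term included, we write a 35.9 kcal/mol barrier above the reactant at its lowest located minimum, in electronic energy with zero-point energy at ωB97M-V/def2-TZVP//B3LYP-D3(BJ)/def2-SVP in the gas phase on the board. The enthalpy of activation is the difference in enthalpy between the saddle point and the reactant, with the vibrational and thermal contributions of both counted in. For our step the entry is a 35.8 kcal/mol barrier above the reactant at its lowest located minimum, in enthalpy at ωB97M-V/def2-TZVP//B3LYP-D3(BJ)/def2-SVP in the gas phase. We go on to free energy, first with every mode harmonic, and the entry is a 36.1 kcal/mol barrier above the reactant at its lowest located minimum, in free energy (harmonic, 1 atm) at ωB97M-V/def2-TZVP//B3LYP-D3(BJ)/def2-SVP in the gas phase. Treating the low modes after Grimme brings us to a 35.9 kcal/mol barrier above the reactant at its lowest located minimum, in free energy (low modes after Grimme, 1 atm) at ωB97M-V/def2-TZVP//B3LYP-D3(BJ)/def2-SVP in the gas phase. The final question on the kind of energy is the standard state. The harmonic free energy then stands at a 36.1 kcal/mol barrier above the reactant at its lowest located minimum, in free energy (harmonic, 1 M) at ωB97M-V/def2-TZVP//B3LYP-D3(BJ)/def2-SVP in the gas phase. With the Grimme treatment of the low modes, the entry is a 35.9 kcal/mol barrier above the reactant at its lowest located minimum, in free energy (low modes after Grimme, 1 M) at ωB97M-V/def2-TZVP//B3LYP-D3(BJ)/def2-SVP in the gas phase.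

Now we turn to the other end of the path. The step shows a reaction energy that comes to -7.9 kcal/mol between the minima at the two ends of the path, in electronic energy at ωB97M-V/def2-TZVP//B3LYP-D3(BJ)/def2-SVP in the gas phase. It also shows a reaction energy that comes to -6.7 kcal/mol between the minima at the two ends of the path, in electronic energy at B3LYP-D3(BJ)/def2-SVP in the gas phase.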